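What the forecaster could see was the drawn reaction, `[H]/N=[C:8](\C)[C@H:1](C)[CH2:2][NH2:5]>>C[CH:1]=[CH2:2].[H]/N=[C:8](\C)[NH2:5]`, the list of bonds that change, and the method to be applied; what it could not see was any energy, length or bond order from the calculation. The drawing alone fixes the outline. In `[H]/N=[C:8](\C)[C@H:1](C)[CH2:2][NH2:5]` the amine nitrogen N5 hangs on C2, C2 is bonded to C1, and C1 carries the imine carbon C8. On the product side stand `[CH2:2]=[CH:1]C` and `[H]/N=[C:8](\C)[NH2:5]`. C8-N5 forms, C1-C8 breaks and C2-N5 breaks, and C1-C2 rises to a double bond. The reacting atoms C8, C1, C2 and N5 close a ring of four atoms at the transition state.

The forecaster reasoned that an exchange of single bonds within so small a ring would have no easy electronic route, and it expected a high barrier for that reason. It thought that some relief should come from the amine lone pair attacking an electrophilic imine carbon, and that a delocalised nitrogen product beside an unstrained alkene should help as well. For the geometry, the forecaster argued that C1-C8 should be strongly stretched, since it pictured carbon-carbon bonds as long and stiff. It expected C2-N5, which would start from a shorter length, to be stretched somewhat less in absolute length. The forecaster assumed that all three bonds would stand near the midpoint of their change, and it concluded that the transition state would be central.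

The optimised saddle point comes with a single imaginary frequency of 612i cm-1, and the path runs in one stage. Geometry is taken up before energy. The carbon-carbon bond of the ring starts with C1-C8 measuring 1.53 Å at the reactant end of the path, and the saddle point has C1-C8 measuring 2.15 Å at the transition state. The forecast of 2.15 Å for C1-C8 is exactly the calculated value and counts as a hit. The carbon-nitrogen bond that is given up starts with C2-N5 measuring 1.46 Å at the reactant end of the path; the computed structure has C2-N5 measuring 1.76 Å at the transition state. On this second length, the forecast of 2.05 Å for C2-N5 is 0.29 Å longer than the calculated value. The new bond appears with C8-N5 measuring 1.51 Å, against C8-N5 measuring 1.38 Å at the product end of the path.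

For the height of the saddle point a convention is needed: energies are given in electronic energy at ωB97M-V/def2-TZVP//B3LYP-D3(BJ)/def2-SVP in the gas phase, unless something else is named, and a barrier is counted from the minimum at the reactant end of the path. The products' side is reached with a reaction energy of 8.1 kcal/mol in electronic energy between the minima at the two ends of the path at ωB97M-V/def2-TZVP//B3LYP-D3(BJ)/def2-SVP in the gas phase. A second functional yields a 73.2 kcal/mol barrier in electronic energy above the minimum at the reactant end of the path at M06-2X/def2-TZVP//B3LYP-D3(BJ)/def2-SVP in the gas phase. The reference value is a 73.1 kcal/mol barrier in electronic energy above the minimum at the reactant end of the path at ωB97M-V/def2-TZVP//B3LYP-D3(BJ)/def2-SVP in the gas phase. As to the energy, the blind forecast of 62.0 kcal/mol for the barrier in electronic energy above the minimum at the reactant end of the path at ωB97M-V/def2-TZVP//B3LYP-D3(BJ)/def2-SVP in the gas phase lies 11.1 kcal/mol under the calculated value.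

How far each bond has come remains to be asked, and here charges are IAO charges and bond orders are Wiberg bond orders in the IAO basis, at B3LYP-D3(BJ)/def2-SVP. In these terms C8-N5 has made 75% of its change in bond order at the transition state, while C1-C8 has made 65% of its change in bond order. For the remaining bond, C2-N5 has made 41% of its change in bond order. On average the three forming and breaking bonds stand at 60% of their change in bond order. Regarding the position along the path, the blind forecast that the transition state would be central does not hold: the transition state is late.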